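We start with what is on the board: `c1ccc(/[C:10]([CH:9]=[CH2:7])=[CH:6]/[CH:1]=[CH:8]\[CH3:5])cc1>>c1ccc([C:10](=[CH:9]/[CH3:7])/[CH:6]=[CH:1]\[CH:8]=[CH2:5])cc1`. A methyl group, C5, stands at one end of the chain and carries H5; a methylene end, C7, stands at the other. A phenyl ring sits on C10, and C9 links C10 to C7. Between C5 and C7 we count C8, C1, C6, C10 and C9, with double bonds drawn at C8-C1, C6-C10 and C9-C7.

Reading across to the right-hand side, H5 leaves C5 and arrives on C7: H5-C5 breaks and H5-C7 forms. C5-C8, C1-C6 and C10-C9 each rise to a double bond, while C8-C1, C6-C10 and C9-C7 each drop to a single bond. The step drawn here, read from left to right, is a [1,7]-sigmatropic hydrogen shift.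

How high is the climb for H5? And when we say "the barrier", which number do we mean, given that one saddle point can carry several?

We need a convention before we write anything down: energies are given in electronic energy at ωB97M-V/def2-TZVP//B3LYP-D3(BJ)/def2-SVP in the gas phase, unless something else is named, and a barrier is counted from the reactant at its lowest located minimum. For this saddle point the calculation gives a 29.4 kcal/mol barrier in electronic energy above the reactant at its lowest located minimum at ωB97M-V/def2-TZVP//B3LYP-D3(BJ)/def2-SVP in the gas phase.

Now we walk away from the bare electronic energy, one kind at a time. We begin by adding the zero-point energy. Our board now carries a 27.0 kcal/mol barrier in electronic energy with zero-point energy above the reactant at its lowest located minimum at ωB97M-V/def2-TZVP//B3LYP-D3(BJ)/def2-SVP in the gas phase. We can read the same move at the level of the geometry. Going from electronic energy to electronic energy with zero-point energy at B3LYP-D3(BJ)/def2-SVP in the gas phase lowers the barrier, counted from the reactant at its lowest located minimum, by 2.4 kcal/mol.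

Next comes the enthalpy. For this kind the calculation has a 26.0 kcal/mol barrier in enthalpy above the reactant at its lowest located minimum at ωB97M-V/def2-TZVP//B3LYP-D3(BJ)/def2-SVP in the gas phase. Again we look at the geometry's own level. Going from electronic energy to enthalpy at B3LYP-D3(BJ)/def2-SVP in the gas phase lowers the barrier, counted from the reactant at its lowest located minimum, by 3.5 kcal/mol.

The free energy of activation is the difference in Gibbs free energy between the saddle point and the starting minimum. We write down a 28.8 kcal/mol barrier in free energy (harmonic, 1 atm) above the reactant at its lowest located minimum at ωB97M-V/def2-TZVP//B3LYP-D3(BJ)/def2-SVP in the gas phase. And at the geometry's own level, going from electronic energy to free energy (harmonic, 1 atm) at B3LYP-D3(BJ)/def2-SVP in the gas phase moves the barrier, counted from the reactant at its lowest located minimum, by 0.6 kcal/mol, which counts as about the same.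

What happens when we change the treatment of the low modes? The calculation arrives at a 28.4 kcal/mol barrier in free energy (low modes after Grimme, 1 atm) above the reactant at its lowest located minimum at ωB97M-V/def2-TZVP//B3LYP-D3(BJ)/def2-SVP in the gas phase. The remaining choice is the standard state. With that changed as well, we have a 28.4 kcal/mol barrier in free energy (low modes after Grimme, 1 M) above the reactant at its lowest located minimum at ωB97M-V/def2-TZVP//B3LYP-D3(BJ)/def2-SVP in the gas phase.

We keep the geometries and change the method applied to them. The barrier in electronic energy above the reactant at its lowest located minimum in the gas phase, always with the saddle point and the minima on both sides as optimised at B3LYP-D3(BJ)/def2-SVP, comes to 23.8 kcal/mol at B3LYP-D3(BJ)/def2-SVP, 27.4 kcal/mol at M06-2X/6-311+G(d,p), 27.1 kcal/mol at ωB97X-D/6-311+G(d,p) and 29.4 kcal/mol at ωB97M-V/def2-TZVP. Each of the other levels can be set against the level that made the geometry. Going from B3LYP-D3(BJ)/def2-SVP to M06-2X/6-311+G(d,p)//B3LYP-D3(BJ)/def2-SVP, in electronic energy in the gas phase, raises the barrier, counted from the reactant at its lowest located minimum, by 3.7 kcal/mol. Going from B3LYP-D3(BJ)/def2-SVP to ωB97X-D/6-311+G(d,p)//B3LYP-D3(BJ)/def2-SVP, in electronic energy in the gas phase, raises the barrier, counted from the reactant at its lowest located minimum, by 3.3 kcal/mol.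

Where does the step lead? On the right-hand side, C7 is the methyl group and C5 is the methylene end. For the level of the geometry, we note a reaction energy in electronic energy between the minima at the two ends of the path at B3LYP-D3(BJ)/def2-SVP in the gas phase that comes to -0.5 kcal/mol. Beside it we place a reaction energy in electronic energy between the minima at the two ends of the path at ωB97M-V/def2-TZVP//B3LYP-D3(BJ)/def2-SVP in the gas phase that comes to -0.7 kcal/mol.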